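Student: How high is the barrier of this step, and which of the numbers one can quote really is the barrier?

Tutor: Let us start with the drawing and see what sits where: `C[Si](C)(C)[CH:8]=[N+:9]=[N-:7].COC(=O)[C:6]#[C:4]C(F)(F)F>>COC(=O)[C:6]1=[C:4](C(F)(F)F)[C@H:8]([Si](C)(C)C)[N:9]=[N:7]1`. C8 carries one hydrogen and a trimethylsilyl group, and it is bonded to N9, which is bonded to the end nitrogen N7. On the alkyne, C6 carries the ester group and C4 carries the trifluoromethyl group. Two bonds form, C8-C4 and N7-C6, while C4-C6 drops from a triple to a double bond and C8-N9 drops to a single bond. The product holds a ring of five atoms.

As drawn, from left to right, this step is a 1,3-dipolar cycloaddition of a diazo compound to an alkyne.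

What might one foresee from these structures? The forecaster reasoned that the ester group and the trifluoromethyl group would lower the empty orbital of the alkyne. It reasoned that the silyl group on C8 would raise the filled orbital of the diazo compound. The forecaster thought that this would narrow the gap between the two orbitals. The forecaster assumed an added cost in the transition state from the trimethylsilyl group beside the trifluoromethyl group. For the energy of the whole step, the forecaster reasoned that two pi bonds would be traded for two new single bonds. It expected conjugation of the ring's double bond with the azo unit and the ester to add to the energy set free.

Now for your second question. One saddle point can be quoted as several numbers, all of them correct, so we take one kind of energy at a time. For what follows, the level is ωB97M-V/def2-TZVP//B3LYP-D3(BJ)/def2-SVP in the gas phase and the energies are given in electronic energy, unless something else is named; a barrier is counted from the separated molecules.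

The bare climb comes out as a barrier in electronic energy above the separated molecules at ωB97M-V/def2-TZVP//B3LYP-D3(BJ)/def2-SVP in the gas phase that comes to 5.5 kcal/mol. The blind forecast of 12.0 kcal/mol for the barrier in electronic energy above the separated molecules at ωB97M-V/def2-TZVP//B3LYP-D3(BJ)/def2-SVP in the gas phase came out 6.5 kcal/mol too high.

The next rung of the ladder is a barrier in electronic energy with zero-point energy above the separated molecules at ωB97M-V/def2-TZVP//B3LYP-D3(BJ)/def2-SVP in the gas phase that comes to 6.4 kcal/mol. Then comes a barrier in enthalpy above the separated molecules at ωB97M-V/def2-TZVP//B3LYP-D3(BJ)/def2-SVP in the gas phase that comes to 6.0 kcal/mol. The calculation continues with a barrier in free energy (harmonic, 1 atm) above the separated molecules at ωB97M-V/def2-TZVP//B3LYP-D3(BJ)/def2-SVP in the gas phase that comes to 21.4 kcal/mol.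

The low modes need a word of their own. The treatment after Grimme gives each vibration an entropy between that of a harmonic oscillator and that of a free rotor, closer to the rotor the softer the vibration, while zero-point energy and enthalpy stay harmonic. With that treatment the saddle point stands at a barrier in free energy (low modes after Grimme, 1 atm) above the separated molecules at ωB97M-V/def2-TZVP//B3LYP-D3(BJ)/def2-SVP in the gas phase that comes to 21.6 kcal/mol.

The standard state is the last thing we change. In the harmonic treatment we now have a barrier in free energy (harmonic, 1 M) above the separated molecules at ωB97M-V/def2-TZVP//B3LYP-D3(BJ)/def2-SVP in the gas phase that comes to 19.5 kcal/mol. With the low modes after Grimme, the same standard state brings a barrier in free energy (low modes after Grimme, 1 M) above the separated molecules at ωB97M-V/def2-TZVP//B3LYP-D3(BJ)/def2-SVP in the gas phase that comes to 19.7 kcal/mol.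

Finally, let us see where the step leads. The step ends with a reaction energy of -59.2 kcal/mol in electronic energy between the minima at the two ends of the path at ωB97M-V/def2-TZVP//B3LYP-D3(BJ)/def2-SVP in the gas phase. The same path shows a reaction energy of -54.0 kcal/mol in electronic energy between the minima at the two ends of the path at B3LYP-D3(BJ)/def2-SVP in the gas phase. The two sides give a reaction energy of -65.7 kcal/mol in electronic energy between the separate, relaxed molecules of the two sides at ωB97M-V/def2-TZVP//B3LYP-D3(BJ)/def2-SVP in the gas phase. The blind forecast of -45.0 kcal/mol for the reaction energy in electronic energy between the separate, relaxed molecules of the two sides at ωB97M-V/def2-TZVP//B3LYP-D3(BJ)/def2-SVP in the gas phase came out 20.7 kcal/mol too high.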